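A: If one saddle point can be quoted as several different numbers, which one is the barrier of this step?

B: Let us begin with the structures as drawn, and come to the numbers once we have a clear view of the atoms: `F[C@@H:1]([CH2:7][CH:8]=[CH2:2])[C:6](F)=[CH2:5]>>F/[CH:1]=[C:6](/F)[CH2:5][CH2:2][CH:8]=[CH2:7]`. C1 carries a fluorine and a hydrogen and is joined to C6, which carries the second fluorine and is double-bonded to the methylene end C5. C7 is a methylene group on C1, and it is joined to C8, which is double-bonded to the methylene end C2. Now compare the two sides. C2-C5 forms and C7-C1 breaks in the same step. C8-C7 rises to a double bond, and so does C1-C6. C2-C8 drops to a single bond, and so does C6-C5. In the product, C1 and C6 each keep their fluorine.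

As drawn, from left to right, this step is a Cope rearrangement.

At the transition state, the reacting atoms form a ring of six atoms, in a chair.

So what is open? How high is that saddle point above the reactant? Does its height stay put from one kind of energy to the next? And where does the step end? A barrier is a difference between two points, and you have to say what is being counted at each of them. Keep in mind that the saddle point stays one structure throughout.

Let us fix the convention: what follows is electronic energy at ωB97M-V/def2-TZVP on geometries from B3LYP-D3(BJ)/def2-SVP in the gas phase, with each barrier counted from the reactant at its lowest located minimum, wherever nothing else is named. In the calculation, the step has a barrier of 40.8 kcal/mol at ωB97M-V/def2-TZVP//B3LYP-D3(BJ)/def2-SVP in the gas phase, in electronic energy, above the reactant at its lowest located minimum.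

Now we go through the other kinds of energy, one at a time. Zero-point energy is the vibrational energy that a molecule retains in its lowest vibrational level. With that term included, the step shows a barrier of 39.8 kcal/mol at ωB97M-V/def2-TZVP//B3LYP-D3(BJ)/def2-SVP in the gas phase, in electronic energy with zero-point energy, above the reactant at its lowest located minimum.

Enthalpy comes next, and here the calculation assigns the step a barrier of 39.3 kcal/mol at ωB97M-V/def2-TZVP//B3LYP-D3(BJ)/def2-SVP in the gas phase, in enthalpy, above the reactant at its lowest located minimum.

Then comes free energy. With harmonic vibrations, the step has a barrier of 40.9 kcal/mol at ωB97M-V/def2-TZVP//B3LYP-D3(BJ)/def2-SVP in the gas phase, in free energy (harmonic, 1 atm), above the reactant at its lowest located minimum. With the low modes treated after Grimme, it has a barrier of 40.4 kcal/mol at ωB97M-V/def2-TZVP//B3LYP-D3(BJ)/def2-SVP in the gas phase, in free energy (low modes after Grimme, 1 atm), above the reactant at its lowest located minimum.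

The standard state is the last choice on our way. The harmonic treatment then gives a barrier of 40.9 kcal/mol at ωB97M-V/def2-TZVP//B3LYP-D3(BJ)/def2-SVP in the gas phase, in free energy (harmonic, 1 M), above the reactant at its lowest located minimum. The treatment after Grimme gives a barrier of 40.4 kcal/mol at ωB97M-V/def2-TZVP//B3LYP-D3(BJ)/def2-SVP in the gas phase, in free energy (low modes after Grimme, 1 M), above the reactant at its lowest located minimum.

Where does the step lead?

The step shows a 3.9 kcal/mol reaction energy at B3LYP-D3(BJ)/def2-SVP in the gas phase, in electronic energy, between the minima at the two ends of the path.

The path shows a 4.8 kcal/mol reaction energy at ωB97M-V/def2-TZVP//B3LYP-D3(BJ)/def2-SVP in the gas phase, in electronic energy, between the minima at the two ends of the path.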